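Student: How high is the barrier of this step, and how close did a forecast from the bare structures come?

Tutor: Start with what the forecaster had in front of it: the structures, the bonds that change, the level, the medium and the question. It had no number of the calculation, so every length and every energy was still open when it wrote. Here is the step as drawn: `C[n:8]1[n:9][n:4][c:1](-c2ccccc2OC(F)(F)F)[n:5]1>>C[N-:8][N+:5]#[C:1]c1ccccc1OC(F)(F)F.[N:9]#[N:4]`. The step drawn here, read from left to right, is a loss of dinitrogen from a 2,5-disubstituted tetrazole to a nitrile imine.

Let us read the left side slowly. The reactant is a five-membered ring of four nitrogens and one carbon. The ring carbon C1 carries an aryl group, and that aryl group has a trifluoromethoxy group at its ortho position. A methyl group sits on N8. Now read the right side. C1-N4 and N8-N9 break. N9 and N4 leave as dinitrogen. N8, N5 and C1 remain as a chain, with the methyl group on N8 and the aryl group on C1.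

From these structures the forecaster reasoned toward a height for the barrier. The forecaster reasoned that the ring was being traded for a high-energy dipole. It concluded that this trade should set the barrier. The forecaster judged the step to be strongly uphill, and it expected a transition state that resembles the product. The forecaster thought the carbon end was the weaker partner to dinitrogen, and it expected a strong stretch in C1-N4. The forecaster reasoned that N8-N9 would retain partial multiple-bond character, and it expected a smaller stretch there.

Now to what the calculation gives, beginning with the energies. For every energy here, barriers are counted from the reactant at its lowest located minimum; unless something else is named they are given in free energy (low modes after Grimme, 1 atm), in the gas phase, at ωB97M-V/def2-TZVP//B3LYP-D3(BJ)/def2-SVP. The step as a whole carries a 9.9 kcal/mol reaction energy in free energy (low modes after Grimme, 1 atm) between the separate, relaxed molecules of the two sides at ωB97M-V/def2-TZVP//B3LYP-D3(BJ)/def2-SVP in the gas phase. The next question is the height of the saddle point, and several levels can be set side by side on the same geometries. The barrier in free energy (low modes after Grimme, 1 atm) above the reactant at its lowest located minimum in the gas phase, always with the saddle point and the minima on both sides as optimised at B3LYP-D3(BJ)/def2-SVP, comes to 38.2 kcal/mol at B3LYP-D3(BJ)/def2-SVP, 37.1 kcal/mol at B3LYP-D3(BJ)/6-31G(d), 45.2 kcal/mol at M06-2X/6-311+G(d,p), 46.3 kcal/mol at ωB97X-D/def2-TZVP and 46.4 kcal/mol at ωB97M-V/def2-TZVP. The blind forecast of 38.0 kcal/mol for the barrier in free energy (low modes after Grimme, 1 atm) above the reactant at its lowest located minimum at ωB97M-V/def2-TZVP//B3LYP-D3(BJ)/def2-SVP in the gas phase came out 8.4 kcal/mol too low.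

What lies between the two ends? The path has a single stage. That brings us to the geometry of its saddle point, one breaking bond at a time. The reactant ring has C1-N4 measuring 1.36 Å at the reactant end of the path. The optimised saddle point has C1-N4 measuring 1.82 Å at the transition state. The forecast of 2.20 Å for C1-N4 came out 0.38 Å too long.

Take the other breaking bond in the same way. The reactant ring has N8-N9 measuring 1.33 Å at the reactant end of the path. The optimised saddle point has N8-N9 measuring 2.16 Å at the transition state. The forecast of 1.80 Å for N8-N9 came out 0.36 Å too short.

Lengths are one measure, and the electrons give another. By bond order is meant the Wiberg bond order in the IAO basis, by charge the IAO charge, at B3LYP-D3(BJ)/def2-SVP. The saddle point carries a C1-N4 bond order of 0.51 at the transition state and an N8-N9 bond order of 0.33. Elsewhere in the ring it has a C1-N5 bond order of 1.83, an N9-N4 bond order of 2.52 and an N5-N8 bond order of 1.46. Two nitrogens are worth following from one end of the path to the saddle point. The calculation has a charge of 0.15 e on N8 at the reactant end of the path, beside a charge of -0.16 e on N8 at the transition state. For the departing pair it has a charge of -0.22 e on N4 at the reactant end of the path, beside a charge of -0.06 e on N4 at the transition state.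

One question remains: where on the path does the saddle point stand? C1-N4 has made 62% of its change in bond order, and N8-N9 has made 75% of its change in bond order. On average the two breaking bonds stand at 69% of their change in bond order. The blind forecast that the transition state would be late holds: the saddle point is late.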